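`C=C/[C:2]([C-:8]=[NH2+:7])=[CH:4]\C`

At the saddle point the reacting atoms C2, C4 and C8 form a ring of three, and every bond that changes in this step touches that ring. The reactant `C=C/[C:2]([C-:8]=[NH2+:7])=[CH:4]\C` carries a formally negative carbon, C8, drawn with a double bond to the positively charged nitrogen N7. C8 hangs on C2, which is drawn with a double bond to C4; C4 bears a methyl group and C2 a vinyl group. In the product `C=C[C:2]1=[C:8]([NH2:7])[CH:4]1C` the formal charges are gone. The C4-C8 bond forms and closes the ring. C8-N7 drops to a single bond, which leaves N7 as an amino group. C8-C2 rises to a double bond, and C4-C2 drops to a single bond. The vinyl and methyl groups stay where they were.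

The saddle point and the minima on both sides of it were optimised at B3LYP-D3(BJ)/def2-SVP in the gas phase; the other levels considered here are single points on those structures. Two questions are open. How high is the barrier of this ring closure at the level of the geometries? How does the number move when the same structures are evaluated at another level?

For what comes next, energies are given in electronic energy at B3LYP-D3(BJ)/def2-SVP in the gas phase, unless something else is named, and a barrier is counted from the minimum at the reactant end of the path. For the climb to the saddle point, the calculation gives a 27.1 kcal/mol barrier in electronic energy above the minimum at the reactant end of the path at B3LYP-D3(BJ)/def2-SVP in the gas phase. Taking away only the dispersion correction, it gives a 26.4 kcal/mol barrier in electronic energy above the minimum at the reactant end of the path at B3LYP/def2-SVP//B3LYP-D3(BJ)/def2-SVP in the gas phase. The third level yields a 29.3 kcal/mol barrier in electronic energy above the minimum at the reactant end of the path at M06-2X/def2-TZVP//B3LYP-D3(BJ)/def2-SVP in the gas phase.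

The reaction energies can be told in the same sequence of levels. At the geometry's own level the calculation gives a -8.3 kcal/mol reaction energy in electronic energy between the minima at the two ends of the path at B3LYP-D3(BJ)/def2-SVP in the gas phase. Next comes a -9.5 kcal/mol reaction energy in electronic energy between the minima at the two ends of the path at B3LYP/def2-SVP//B3LYP-D3(BJ)/def2-SVP in the gas phase. The last of the three single-step values is a -10.1 kcal/mol reaction energy in electronic energy between the minima at the two ends of the path at M06-2X/def2-TZVP//B3LYP-D3(BJ)/def2-SVP in the gas phase.

What remains is the size of each shift in the barrier for this one saddle point. According to the calculation, set against B3LYP-D3(BJ)/def2-SVP, B3LYP/def2-SVP//B3LYP-D3(BJ)/def2-SVP moves the barrier, counted from the minimum at the reactant end of the path, by 0.8 kcal/mol, which counts as about the same, both in electronic energy in the gas phase. For the other level, set against B3LYP-D3(BJ)/def2-SVP, M06-2X/def2-TZVP//B3LYP-D3(BJ)/def2-SVP raises the barrier, counted from the minimum at the reactant end of the path, by 2.2 kcal/mol, both in electronic energy in the gas phase.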